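How does this step run, `COC(OC)/C(C)=[C:5]1\[CH2:2][C:9](=O)[O:4]1>>COC(OC)C(C)=[C:5]=[O:4].O=[C:9]=[CH2:2]`, and how high is its barrier?

Let us begin with what the forecaster could see, and what not. It had the structures of both sides, the list of bonds that change, the level, the medium and the question; it saw no energy, no length and no bond order from the calculation. You can stand where it stood and read the drawing.

The reactant `COC(OC)/C(C)=C1\CC(=O)O1` carries a four-membered ring. With labels it is `COC(OC)/C(C)=[C:5]1\[CH2:2][C:9](=O)[O:4]1`. Going round the ring one meets C5, C2, C9 and O4, and O4 closes back onto C5. C9 bears the carbonyl oxygen. C5 bears an exocyclic double bond to a carbon that holds a methyl group and a dimethoxymethyl group. Two bonds of the ring break, C2-C5 and C9-O4. That leaves O4 on C5 and C2 on C9. O4-C5 rises to a double bond, and C2-C9 rises to a double bond. One fragment is `COC(OC)C(C)=C=O`, which keeps the methyl group and the dimethoxymethyl group, and the other is `C=C=O`. As drawn, from left to right, this step is a [2+2] cycloreversion of a 4-alkylidene beta-lactone to two ketenes.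

What would the forecaster make of these structures? The forecaster reasoned that the cyclic reactant was the more stable side and that the barrier had to exceed the energy of reaction. It reasoned that the two new double bonds would come at the cost of two sigma bonds. It thought that an intrinsic barrier would add on top of the reaction energy. The substituent on the exocyclic carbon was expected to lower the barrier a little. From this the forecaster guessed a value for the barrier. The forecaster reasoned that the weaker and more polar bond C9-O4 would be stretched much further at the transition state. It expected C2-C5 to stretch much less. The forecaster reasoned that the transition state should look like the dissociated products since the step would run uphill. The forecaster concluded that the saddle point would be late.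

Now to the calculation, and to the height of the climb. Energies are given in electronic energy at ωB97M-V/def2-TZVP//B3LYP-D3(BJ)/def2-SVP in the gas phase, unless something else is named, and a barrier is counted from the minimum at the reactant end of the path. For the whole step the calculation gives a 25.2 kcal/mol reaction energy in electronic energy between the minima at the two ends of the path at ωB97M-V/def2-TZVP//B3LYP-D3(BJ)/def2-SVP in the gas phase. And how high is the saddle point on the way there? On the geometries optimised at B3LYP-D3(BJ)/def2-SVP, the saddle point's and those of the minima on both sides, the barrier in electronic energy above the minimum at the reactant end of the path in the gas phase comes to 45.0 kcal/mol at B3LYP-D3(BJ)/def2-SVP, 45.2 kcal/mol at B3LYP-D3(BJ)/6-31G(d), 41.6 kcal/mol at B3LYP-D3(BJ)/def2-TZVP, 47.2 kcal/mol at M06-2X/def2-TZVP and 47.2 kcal/mol at ωB97M-V/def2-TZVP. The blind forecast of 49.0 kcal/mol for the barrier in electronic energy above the minimum at the reactant end of the path at ωB97M-V/def2-TZVP//B3LYP-D3(BJ)/def2-SVP in the gas phase lies 1.8 kcal/mol over the calculated value and counts as a hit.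

Next, the geometry, beginning with the carbon-carbon bond that breaks. The optimised ring has C2-C5 at 1.51 Å at the reactant end of the path, and the path then reaches C2-C5 at 1.62 Å at the transition state. The forecast of 1.78 Å for C2-C5 is 0.16 Å longer than the calculated value. The carbon-oxygen bond that breaks runs from C9-O4 at 1.39 Å at the reactant end of the path to C9-O4 at 2.37 Å at the transition state. The forecast of 2.10 Å for C9-O4 is 0.27 Å shorter than the calculated value.

How far has each bond come at that point? Charges are IAO charges and bond orders are Wiberg bond orders in the IAO basis, at B3LYP-D3(BJ)/def2-SVP. Along the path the bonds change in one stage. Along the path C2-C5 lags behind C9-O4. The bond order of C2-C5 at the transition state, 0.76, is larger than that of C9-O4, 0.16. The same structure shows a bond order of 1.19 for C2-C9 at the transition state and a bond order of 1.43 for O4-C5. In terms of progress, C2-C5 stands at 25% of its change in bond order, and C9-O4 stands at 84% of its change in bond order. On average the two breaking bonds stand at 54% of their change in bond order, with a synchronicity of 0.45 at the transition state. The blind forecast that the transition state would be late does not hold: the saddle point is central.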